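Question: how does the five-membered ring `CC1=NCCO1` open to `[CH-]=[O+]/C(C)=N\C`, in what manner do the three reacting bonds change along the path, and what does the climb cost?

Start from the structures as drawn. The labelled reaction is `CC1=N[CH2:7][CH2:1][O:3]1>>C/C(=N/[CH3:7])[O+:3]=[CH-:1]`. In the reactant, C1 is a ring carbon that carries H1 and sits between the ring oxygen O3 and the methylene carbon C7. C7 in turn is bonded to the ring nitrogen, which is doubly bonded to the carbon that bears the methyl group and O3. Three bonds are redrawn. C7-C1 breaks, which opens the ring. C1-H1 breaks and C7-H1 forms, so C7 ends as a methyl group on nitrogen. C1 is left with O3 and one remaining hydrogen as its only neighbours, and the product is drawn with a formal negative charge on C1 and a formal positive charge on O3. The reacting atoms C1, C7 and H1 make up a ring of three atoms at the transition state.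

What would one expect from these structures alone? The forecaster reasoned that a carbon-carbon bond and a carbon-hydrogen bond are traded for one new carbon-hydrogen bond and a carbene-like carbon, so that the product should lie high above the reactant. The forecaster inferred that the transition state should therefore be late. On the sequence, the forecaster expected C7-C1 to stretch before C7-H1 forms, since it mistakenly thought that the growing electron deficiency at C1 would pull H1 across, whereas H1 leaves C1 and any pull would have to come from C7. The forecaster judged that these motions should overlap in a single sweep through one saddle point, so that the path would run in one stage. The barrier was expected to be very high and to stand only slightly above the reaction energy.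

Now follow the path from the reactant end. Two conventions are needed here: what follows is electronic energy at B3LYP-D3(BJ)/def2-SVP in the gas phase wherever nothing else is named, with each barrier counted from the minimum at the reactant end of the path, and the bond orders are of Wiberg's kind, in the IAO basis. The place to look is the triangle of C1, C7 and H1, and the calculation gives that at 26% of the stretch of the path in which the bonds change the electronic energy at B3LYP-D3(BJ)/def2-SVP in the gas phase is 69.6 kcal/mol above the minimum at the reactant end of the path, with C7-H1 at 1.90 Å (bond order 0.05), C1-H1 at 1.11 Å (0.89), C7-C1 at 2.24 Å (0.71).

Where is the top of the path? The calculation gives that the transition state lies at 54% of the stretch of the path in which the bonds change. On its position: the blind forecast that the transition state would be late holds: judged by how far the bond changes have come, the transition state is late. The climb to it comes out as a barrier of 85.2 kcal/mol in electronic energy above the minimum at the reactant end of the path at B3LYP-D3(BJ)/def2-SVP in the gas phase. Beside it, on the same geometries, stands a barrier of 89.0 kcal/mol in electronic energy above the minimum at the reactant end of the path at ωB97M-V/def2-TZVP//B3LYP-D3(BJ)/def2-SVP in the gas phase. On the height: the blind forecast of 78.0 kcal/mol for the barrier in electronic energy above the minimum at the reactant end of the path at B3LYP-D3(BJ)/def2-SVP in the gas phase came out 7.2 kcal/mol too low.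

How do the bond changes stand to one another? The calculation gives that C7-C1 reaches half of its change at 44% of the stretch of the path in which the bonds change, and that C7-H1 reaches half of its change at 51% of that stretch. On the sequence: the blind forecast that C7-C1 would change before C7-H1 along the path has the numbers leaning in its favour: they put C7-C1 ahead, though not by enough on every measure for a firm call. On the shape of the path: the forecast that the path would run in one stage holds: the path runs in one stage.

What remains is to look at the same triangle at the product end. There the calculation gives that at 100% of the stretch of the path in which the bonds change the electronic energy at B3LYP-D3(BJ)/def2-SVP in the gas phase is 80.9 kcal/mol above the minimum at the reactant end of the path, with C7-H1 at 1.12 Å (bond order 0.89), C1-H1 at 2.01 Å (0.07), C7-C1 at 2.73 Å (0.05).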